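Let us put the step on the board: `C/[CH:8]=[N+:3]1/CCC(=O)[N-:7]1.[CH2:9]=[O:4]>>C[C@@H:8]1[N:3]2CCC(=O)[N:7]2[CH2:9][O:4]1`. The molecule on the left is a five-membered ring with two nitrogens side by side, two methylene groups and a carbonyl group. One of these nitrogens, N3, carries the formal positive charge and is double-bonded to C8, which stands outside the ring. C8 bears a methyl group and one hydrogen. The other nitrogen, N7, carries the formal negative charge and is bonded directly to the carbonyl carbon of the ring. So both formal charges sit on neighbouring atoms, and the chain C8, N3, N7 holds the two reacting ends, C8 and N7.

The other molecule is small: C9 is double-bonded to O4, and C9 carries two hydrogens. Reading across the arrow, we see two bonds form, C8-O4 and N7-C9. C8-N3 drops to a single bond, and O4-C9 drops to a single bond as well. N3 and N7 stay bonded to each other throughout the drawing. On the right, C8 holds its methyl group, its hydrogen, N3 and O4, and C9 stands between O4 and N7.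

As drawn, from left to right, this step is a 1,3-dipolar cycloaddition of an azomethine imine to a carbonyl group.

We keep two pairs of atoms in view along the path, C8 with O4 and N7 with C9. The level is B3LYP-D3(BJ)/def2-SVP in the gas phase, the energies are given in electronic energy and a barrier is counted from the complex of the two partners, unless something else is named. The bond orders are of Wiberg's kind, in the IAO basis.

We look at C8-O4 and N7-C9 on the climb, as the calculation has them: once 26% of the stretch of the path in which the bonds change lies behind, the electronic energy at B3LYP-D3(BJ)/def2-SVP in the gas phase has come to 6.5 kcal/mol above the complex of the two partners; C8-O4 measures 2.32 Å (bond order 0.11), N7-C9 measures 2.16 Å (0.26).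

Where does the transition state lie? The transition state is reached at 52% of the stretch of the path in which the bonds change.

How high is that saddle point? The climb comes out as a barrier of 11.4 kcal/mol in electronic energy above the complex of the two partners at B3LYP-D3(BJ)/def2-SVP in the gas phase. Beside it stands a barrier of 10.7 kcal/mol in electronic energy above the complex of the two partners at ωB97M-V/def2-TZVP//B3LYP-D3(BJ)/def2-SVP in the gas phase.

How far have the two forming bonds come there, in bond order? The two forming bonds have made 41% of their change in bond order at the transition state, on average: by that measure (under 40% early, over 60% late) it is central; where it lies on the way, in per cent of the stretch, is another measure. Along the path the bonds change in one stage.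

Now we turn to C8-O4 and N7-C9 once more: once 75% of the stretch of the path in which the bonds change lies behind, the electronic energy at B3LYP-D3(BJ)/def2-SVP in the gas phase has come to 3.8 kcal/mol above the complex of the two partners; C8-O4 measures 1.78 Å (bond order 0.62), N7-C9 measures 1.67 Å (0.78).

From the point at 75% of that stretch the energy has 20.3 kcal/mol yet to fall to the minimum at the product end of the path. The calculation gives a reaction energy of -16.5 kcal/mol in electronic energy between the minima at the two ends of the path at B3LYP-D3(BJ)/def2-SVP in the gas phase.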